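Take this case the way the forecaster had to: it could see the structures, the bonds that change, the level, the medium and what was asked, and it could see no number of the calculation. You begin where it began, with the step as drawn: `CC(=O)C[S:7]CC(C)=O.FC(F)(F)[C:6](=[O:1])[O:8][OH:5]>>CC(=O)C[S:7](CC(C)=O)=[O:5].FC(F)(F)[C:6]([OH:1])=[O:8]`. As drawn, from left to right, this step is an oxidation of a sulfide or thiophene at sulfur by a peracid. The barrier is computed for the neutral sulfide and the neutral peracid in the gas phase, so it gives no rate, and this step alone does not show how a sulfide compares with its sulfoxide. Partner A is `CC(=O)C[S:7]CC(C)=O`, which bears S7, and partner B is `[O:1]=[C:6]([O:8][OH:5])C(F)(F)F`, which bears O1, H5, O5, C6 and O8.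

What do you see? Partner A has S7 between two methylene groups, each joined to a ketone carbonyl. Partner B carries the trifluoromethyl group on C6. C6 holds O1 by a double bond and O8 by a single one, O8 is joined to O5, and O5 bears H5. Which bonds must change? S7-O5 and H5-O1 form, O5-H5 and O5-O8 break, C6-O1 drops to a single bond and O8-C6 rises to a double bond.

How would somebody reason from there? The forecaster reasoned that S7 would attack O5 along the axis of the weak oxygen-oxygen bond. The forecaster expected the trifluoromethyl group to make the peracid strongly electrophilic and to lower the barrier. The forecaster expected the two ketones to reduce the nucleophilicity of S7 and to raise the barrier somewhat. It reasoned that the cost of bringing two molecules together should add to the barrier as well. The forecaster concluded that the barrier should come from the balance of these effects. The forecaster expected S7-O5 to stay long at the transition state. It reasoned that H5-O1 should stay stretched because the proton would have only started to move. The forecaster inferred an early transition state from the strongly exergonic reaction and the loose forming bonds.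

Now to the calculation. What follows is free energy (low modes after Grimme, 1 atm) at ωB97M-V/def2-TZVP on geometries from B3LYP-D3(BJ)/def2-SVP in the gas phase, with each barrier counted from the separated molecules, wherever nothing else is named. Where do the frontier orbitals of the two partners stand? The gap from the HOMO of partner B to the LUMO of partner A at B3LYP-D3(BJ)/def2-SVP, 7.7 eV, is larger than the gap from the HOMO of partner A to the LUMO of partner B at B3LYP-D3(BJ)/def2-SVP, 4.7 eV. What separates the two sides of the step? The calculation gives a reaction energy that comes to -46.2 kcal/mol in free energy (low modes after Grimme, 1 atm) between the separate, relaxed molecules of the two sides at ωB97M-V/def2-TZVP//B3LYP-D3(BJ)/def2-SVP in the gas phase. And how high is the pass between them? You arrive at a barrier that comes to 20.7 kcal/mol in free energy (low modes after Grimme, 1 atm) above the separated molecules at ωB97M-V/def2-TZVP//B3LYP-D3(BJ)/def2-SVP in the gas phase. The blind forecast of 18.0 kcal/mol for the barrier in free energy (low modes after Grimme, 1 atm) above the separated molecules at ωB97M-V/def2-TZVP//B3LYP-D3(BJ)/def2-SVP in the gas phase proved 2.7 kcal/mol too low.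

At the top of that pass stands a saddle point with a single imaginary frequency of 260i cm-1. In that mode, of the stretching of the four forming and breaking bonds in the imaginary mode, S7-O5 makes up 52%, and of the stretching of the four forming and breaking bonds in the imaginary mode, O5-O8 makes up 46%.

Take the forming bonds one at a time. The optimised structure has S7-O5 measuring 2.32 Å at the transition state, set against S7-O5 measuring 1.53 Å at the product end of the path. The blind forecast of 2.10 Å for S7-O5 at the transition state proved 0.22 Å too short. On the proton's side you find H5-O1 measuring 1.85 Å, set against H5-O1 measuring 1.03 Å at the product end of the path. The blind forecast of 1.45 Å for H5-O1 at the transition state proved 0.40 Å too short.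

What of the bonds that break? The path starts from O5-O8 measuring 1.43 Å at the reactant end of the path and arrives at O5-O8 measuring 1.71 Å at the transition state. Next comes O5-H5 measuring 1.00 Å at the reactant end of the path, beside O5-H5 measuring 0.99 Å at the transition state.

By bond order is meant the Wiberg bond order in the IAO basis, by charge the IAO charge, at B3LYP-D3(BJ)/def2-SVP. How far has each bond come, then? The saddle point has S7-O5 with a bond order of 0.33 at the transition state and H5-O1 with a bond order of 0.08. The two bonds that break show O5-O8 with a bond order of 0.62 and O5-H5 with a bond order of 0.77. Around C6 you find O8-C6 with a bond order of 1.26 and C6-O1 with a bond order of 1.69. Meanwhile partner A has given up 0.33 e of charge at the transition state, and partner B has taken up 0.33 e of charge at the transition state.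

How does the change run along the path? Along the path the bonds change in one stage, and along the path H5-O1 and O5-H5 change together. In percentages, S7-O5 has made 25% of its change in bond order at the transition state, while H5-O1 has made 12% of its change in bond order. Of the two bonds that break, O5-O8 has made 36% of its change in bond order, and O5-H5 has made -7% of its change in bond order. On average the four forming and breaking bonds stand at 17% of their change in bond order. The blind forecast that the transition state would be early holds: the saddle point is early.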